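In `C[C:1](C)([C:8]#N)[C:3](C)(C)[CH:4]=O` two neighbouring quaternary carbons carry the reacting groups. C1 bears two methyl groups and the cyano group, whose carbon is C8. C3 bears two methyl groups and the aldehyde group, whose carbon is C4. The products are the tetrasubstituted alkene `C[C:1](C)=[C:3](C)C` and the cyano aldehyde `N#[C:8][CH:4]=O`. To get there, C1-C8 breaks and C3-C4 breaks, while C4-C8 forms, and C3-C1 rises to a double bond. The reacting atoms C1, C3, C4 and C8 close a ring of four atoms at the transition state.

From the structures alone, the forecaster reasoned that a four-centre shift of this topology should be unfavourable and the barrier accordingly high. It reasoned that the cyano carbon could bridge between its old and new partner, which should soften the cost somewhat. The forecaster argued that two single bonds between carbons are traded for one such bond and a pi bond, so the transition state should be late. As to the sequence, C1-C8 was expected to stretch first, and C8 would then begin to bond to C4. The forecaster pictured C3-C4 giving way only once that bridge existed, so that the motion would run in two stages over one saddle point.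

The path is now followed from the reactant end to the product end. For the energies, what follows is electronic energy at B3LYP-D3(BJ)/def2-SVP in the gas phase wherever nothing else is named, with each barrier counted from the minimum at the reactant end of the path. For the bonds, the bond orders are of Wiberg's kind, in the IAO basis and the charges are IAO charges. The place to look at is the top of the path, where C8 stands between C1 and C4: 48% into the stretch of the path in which the bonds change, the electronic energy at B3LYP-D3(BJ)/def2-SVP in the gas phase stands at 67.4 kcal/mol above the minimum at the reactant end of the path; C4-C8 is 1.79 Å long (bond order 0.60), C3-C4 is 1.65 Å long (0.76), C1-C8 is 2.20 Å long (0.23). The climb to this point comes out as a 67.4 kcal/mol barrier in electronic energy above the minimum at the reactant end of the path at B3LYP-D3(BJ)/def2-SVP in the gas phase. On the same geometries the second method gives a 71.7 kcal/mol barrier in electronic energy above the minimum at the reactant end of the path at ωB97M-V/def2-TZVP//B3LYP-D3(BJ)/def2-SVP in the gas phase. On the height: the blind forecast of 52.0 kcal/mol for the barrier in electronic energy above the minimum at the reactant end of the path at B3LYP-D3(BJ)/def2-SVP in the gas phase was 15.4 kcal/mol too low.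

Where does the saddle point lie within the bond changes? The transition state lies at 48% of the stretch of the path in which the bonds change. The blind forecast that the transition state would be late does not hold: judged by how far the bond changes have come, the transition state is central.

Do the bonds change one after the other? Along the path C1-C8 changes before C3-C4. For the new bond and the aldehyde carbon's old one, along the path C3-C4 lags behind C4-C8. Concerning the two bonds of the cyano carbon, the blind forecast that C1-C8 would change before C4-C8 along the path has the numbers leaning in its favour: the bond orders at the transition state put C1-C8 ahead, though the lead is not wide enough on every measure for a firm call. As for the number of stages, the forecast that the path would run in two stages does not hold: the path has a single stage.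

What remains to look at is the end of the stretch, where the aldehyde carbon leaves C3 and the two fragments part: 99% into the stretch of the path in which the bonds change, the electronic energy at B3LYP-D3(BJ)/def2-SVP in the gas phase stands at 35.4 kcal/mol above the minimum at the reactant end of the path; C4-C8 is 1.48 Å long (bond order 0.99), C3-C4 is 2.30 Å long (0.14), C1-C8 is 2.61 Å long (0.02).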